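Start with what the forecaster could see: the structures, the bonds that change and the question asked. What could it not see? Any number from the calculation. You get the same view now. The step as drawn is `CC[C:7]#[N+:9][N-:3]C.O=[N+]([O-])c1ccc([C:5]#[CH:2])cc1>>CC[c:7]1[n:9][n:3](C)[cH:2][c:5]1-c1ccc([N+](=O)[O-])cc1`. As drawn, from left to right, this step is a 1,3-dipolar cycloaddition of a nitrile imine to an alkyne. Partner A is `CC[C:7]#[N+:9][N-:3]C`, which bears N3, C7 and N9, and partner B is `[CH:2]#[C:5]c1ccc([N+](=O)[O-])cc1`, which bears C2 and C5.

Read the structures with me. In partner A, N9 stands between C7 and N3; C7 carries the ethyl group and N3 carries the methyl group. In partner B, C5 carries the ring with the nitro group, and C2 is the alkyne end with its hydrogen. Two bonds form, C7-C5 and N3-C2. The product has a five-membered ring, and the ethyl group and the aryl ring stand on neighbouring ring carbons.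

What would you reason from this view? The forecaster reasoned that the nitro group should leave the alkyne poor in electrons and trim the electronic part of the barrier. It reasoned that joining two molecules would add an entropic penalty to the free energy. The forecaster concluded that the barrier would come from these two effects. It mistakenly expected the largest orbital coefficients to meet on C7 and C5 (the alkyne's larger LUMO coefficient is on the terminal C2), and on that premise it expected C7-C5 to be the shorter forming bond. The forecaster reasoned that N3-C2 would lag behind. It thought that both bonds would still be long against their final lengths, and it expected the alkyne to have just started bending. It also expected a strongly exergonic ring closure, and it concluded that the transition state would be early.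

Now the calculation, and to begin with the height of the climb. Here the level is ωB97M-V/def2-TZVP//B3LYP-D3(BJ)/def2-SVP in the gas phase, energies are told in free energy (harmonic, 1 atm) and a barrier is measured from the separated molecules, save where something else is named. The calculation gives a 17.6 kcal/mol barrier in free energy (harmonic, 1 atm) above the separated molecules at ωB97M-V/def2-TZVP//B3LYP-D3(BJ)/def2-SVP in the gas phase. The blind forecast of 21.0 kcal/mol for the barrier in free energy (harmonic, 1 atm) above the separated molecules at ωB97M-V/def2-TZVP//B3LYP-D3(BJ)/def2-SVP in the gas phase was 3.4 kcal/mol too high. Over the whole step there is a reaction energy of -93.8 kcal/mol in free energy (harmonic, 1 atm) between the separate, relaxed molecules of the two sides at ωB97M-V/def2-TZVP//B3LYP-D3(BJ)/def2-SVP in the gas phase.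

What does the climb pay for? The electronic distortion energy of partner B at B3LYP-D3(BJ)/def2-SVP in the gas phase, 5.0 kcal/mol, is smaller than that of partner A, 9.8 kcal/mol. Set beside those costs stands an electronic interaction energy of -14.4 kcal/mol between the two distorted partners at the transition state at B3LYP-D3(BJ)/def2-SVP in the gas phase. And the frontier orbitals across the two partners? The gap from the HOMO of partner A to the LUMO of partner B at B3LYP-D3(BJ)/def2-SVP, 2.9 eV, is smaller than the gap from the HOMO of partner B to the LUMO of partner A at B3LYP-D3(BJ)/def2-SVP, 7.1 eV.

Turn to the geometry. The optimised saddle point has a single imaginary frequency of 323i cm-1, and along the path the bonds change in one stage. Within that mode, C7-C5 makes up 49% of the stretching of the two forming bonds in the imaginary mode, and N3-C2 makes up 51% of the stretching of the two forming bonds in the imaginary mode.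

What about the carbon-carbon contact? The structure shows a C7-C5 distance of 2.48 Å at the transition state. The forecast of 2.22 Å for C7-C5 was 0.26 Å too short. The nitrogen-carbon contact comes next, and the structure has an N3-C2 distance of 2.23 Å. On this second contact, the forecast of 2.36 Å for N3-C2 was 0.13 Å too long, which counts as a hit. For comparison, take a C7-C5 distance of 1.44 Å at the product end of the path and an N3-C2 distance of 1.35 Å.

Now the bond orders. Charges are IAO charges and bond orders are Wiberg bond orders in the IAO basis, at B3LYP-D3(BJ)/def2-SVP. The saddle point carries a C7-C5 bond order of 0.16 at the transition state and an N3-C2 bond order of 0.25. Beside them stand a C7-N9 bond order of 2.15 and a C5-C2 bond order of 2.56. C7-C5 has made 12% of its change in bond order, and N3-C2 has made 19% of its change in bond order. The forecast that C7-C5 would be the shorter forming bond, with N3-C2 lagging behind, does not hold. The two forming bonds have made 15% of their change in bond order on average, with a synchronicity of 0.80 at the transition state. As for where the saddle point sits on the path, the blind forecast that the transition state would be early holds: the transition state is early.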